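`CC(C)/[CH:7]=[S+:1]/[O-:3].C1CC1[CH:6]=[CH2:2]>>CC(C)[C@@H:7]1[S:1][O:3][C@H:6](C2CC2)[CH2:2]1`

`CC(C)/[CH:7]=[S+:1]/[O-:3].Fc1c(F)c(F)c([CH:6]=[CH2:2])c(F)c1F>>CC(C)[C@H:7]1[S:1][O:3][C@@H:6](c2c(F)c(F)c(F)c(F)c2F)[CH2:2]1`

The two reactions shown share their class: either one, taken from left to right as drawn, is a 1,3-dipolar cycloaddition of a sulfine (a thiocarbonyl oxide) to an alkene.

Same in both: the sulfine on the left, with an isopropyl group on C7, a C7-S1 double bond and O3 on S1. S1 carries the formal plus charge and O3 the formal minus charge. Also shared is the alkene unit, a terminal methylene carbon C2 double-bonded to C6. So the left-hand side of the cyclopropyl member is that sulfine plus the alkene with a cyclopropyl group on C6, and the left-hand side of the pentafluorophenyl member is that sulfine plus the alkene with a pentafluorophenyl group on C6.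

Right-hand side, each member: one neutral molecule, a five-membered ring running C7, C2, C6, O3, S1 and back to C7. Two bonds are new: C7-C2 forms and O3-C6 forms. C7-S1 drops to a single bond, and C2-C6 drops to a single bond. The formal charges on S1 and O3 are gone.

The one group that changes is the substituent on C6, and C6 is itself an atom whose bonds change. On the left, C6 is the substituted alkene carbon; on the right, it is the ring carbon bonded to O3 and C2. In the cyclopropyl member, C6 holds a carbon of a three-membered ring. In the pentafluorophenyl member, it holds a carbon of a benzene ring with five fluorines.

The four numbers rest on the structures optimised at B3LYP-D3(BJ)/def2-SVP; both reaction energies are defined alike: the difference between the separate, relaxed molecules of the two sides, with the left-hand side subtracted; the reaction energies compared are electronic ones, for the gas phase; which member has the lower, that is the more negative, reaction energy is said only for differences above 1.0 kcal/mol.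

At M06-2X/def2-TZVP, -38.0 kcal/mol is computed as the reaction energy of the cyclopropyl member, -34.6 kcal/mol as that of the pentafluorophenyl member; the cyclopropyl member's reaction energy is the lower of the two, by 3.4 kcal/mol.

At ωB97M-V/def2-TZVP the reaction energy of the cyclopropyl member is -37.3 kcal/mol and that of the pentafluorophenyl member -34.9 kcal/mol; the difference comes to 2.4 kcal/mol, and the lower value belongs to the cyclopropyl member.

The difference, the pentafluorophenyl member's reaction energy less the cyclopropyl member's, is itself a reaction energy: that of a formal exchange, the pentafluorophenyl member's reaction run forwards and the cyclopropyl member's run backwards.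

From M06-2X/def2-TZVP to ωB97M-V/def2-TZVP, +0.7 kcal/mol is the shift of the cyclopropyl member's reaction energy and -0.3 kcal/mol that of the pentafluorophenyl member's; the difference was +3.4 kcal/mol and becomes +2.4 kcal/mol: a change of 1.0 kcal/mol.

For this class the count runs over 480 pairs, which draw on 376 reactions: a pair's difference changes by a median of 0.3 kcal/mol, against 0.6 kcal/mol for a reaction energy alone, both as sizes; in eight pairs out of ten the change is 0.7 kcal/mol or less; of 354 pairs with a lower member at M06-2X/def2-TZVP, that member is still the lower at ωB97M-V/def2-TZVP in 334, the other one in none, and the call is too close in 20; that count includes this pair.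

Given a further pair from this class, estimate the difference at ωB97M-V/def2-TZVP by the one at M06-2X/def2-TZVP; eight times out of ten the two lie within 0.7 kcal/mol; the lower member stays the lower in 334 of 354 pairs that can be ranked; one reaction energy alone shifts by 0.6 kcal/mol in the median, at least double the 0.3 kcal/mol of a difference; what is measured is the change of level, not the error of either level.

Carried over unchanged, this pair's difference would be off by 1.0 kcal/mol, outside the 0.7 kcal/mol allowed; and the cyclopropyl member keeps the lower reaction energy from M06-2X/def2-TZVP to ωB97M-V/def2-TZVP.

How often such an estimate holds was counted on some computed cases of the class; for further cases it may hold less often.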